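`C/[N+:4]([CH2-:2])=[CH:1]\c1ccc(F)cc1.C[CH:8]=[CH2:6]`

Start with what hangs on the atoms that react. C1 carries a fluorophenyl ring and one hydrogen. The fluorine stands on the ring carbon opposite the point of attachment to C1. C2 is a plain methylene end with two hydrogens and the formal negative charge. N4 stands between them, carries a methyl group and the formal positive charge, and is tied to C1 by a double bond as drawn. On the other partner, C8 carries a methyl group and one hydrogen, and C6 is a methylene end with nothing on it but its two hydrogens. C8 and C6 share the double bond of the alkene. The whole step as drawn is `C/[N+:4]([CH2-:2])=[CH:1]\c1ccc(F)cc1.C[CH:8]=[CH2:6]>>C[N:4]1[CH2:2][CH2:6][C@H:8](C)[C@H:1]1c1ccc(F)cc1`.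

The step drawn here, read from left to right, is a 1,3-dipolar cycloaddition of an azomethine ylide to an alkene.

C1-C8 and C2-C6 are the two bonds that form. C1-C8 joins the carbon with the aryl ring to the carbon with the methyl group, and C2-C6 joins two methylene carbons. C1-N4 drops to a single bond, and C8-C6 drops to a single bond. The product is a five-membered ring of four carbons and one nitrogen, and the nitrogen keeps its methyl group. The ring has two neighbouring stereocentres as drawn, C1 and C8, each with its own substituent. The path taken here is the exo one, with the methyl group on C8 as the reference group.

For the numbers that come, here the level is B3LYP-D3(BJ)/def2-SVP in the gas phase, energies are told in electronic energy and a barrier is measured from the complex of the two partners, save where something else is named. The bond orders are of Wiberg's kind, in the IAO basis.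

The bonds to watch are C1-C8 and C2-C6: 25% of the way along the stretch of the path in which the bonds change, the electronic energy at B3LYP-D3(BJ)/def2-SVP in the gas phase lies 2.8 kcal/mol above the complex of the two partners; C1-C8 measures 2.54 Å (bond order 0.18), C2-C6 measures 2.49 Å (0.22). Where on the path does the transition state lie? The transition state comes at 30% of the stretch of the path in which the bonds change. How high is the barrier there? The calculation gives a 2.9 kcal/mol barrier in electronic energy above the complex of the two partners at B3LYP-D3(BJ)/def2-SVP in the gas phase. Right beside it comes a 3.6 kcal/mol barrier in electronic energy above the complex of the two partners at ωB97M-V/def2-TZVP//B3LYP-D3(BJ)/def2-SVP in the gas phase. How far have the two forming bonds got at that point? At the transition state the two forming bonds stand, on average, at 22% of their change in bond order; under 40% counts as early and over 60% as late, so it is early; the per cent of the stretch measures something else, the place on the way. The path runs in one stage.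

Back to C1-C8 and C2-C6: 76% of the way along the stretch of the path in which the bonds change, the electronic energy at B3LYP-D3(BJ)/def2-SVP in the gas phase lies 22.2 kcal/mol below the complex of the two partners; C1-C8 measures 2.02 Å (bond order 0.72), C2-C6 measures 1.82 Å (0.85). The path goes on beyond the point at 76% of that stretch: the energy there is still 33.1 kcal/mol above the minimum at the product end of the path. Last comes a reaction energy that comes to -55.3 kcal/mol in electronic energy between the minima at the two ends of the path at B3LYP-D3(BJ)/def2-SVP in the gas phase. For steps of this kind the more reliable ωB97M-V/def2-TZVP puts the reaction energy about 9 kcal/mol lower than B3LYP-D3(BJ)/def2-SVP does, which would make it about -64 kcal/mol for this step.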